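`CC(C)C[N+:8](=[CH2:3])[CH-:6]/[CH:7]=[C:1](/C)[CH3:4]`

A: H4-C3 forms and H4-C4 breaks in this step: `CC(C)C[N+:8](=[CH2:3])[CH-:6]/[CH:7]=[C:1](/C)[CH3:4]>>CC(C)C[N:8]([CH3:3])/[CH:6]=[CH:7]\[C:1](C)=[CH2:4]`. The step drawn here, read from left to right, is a [1,6] shift of hydrogen from a methyl group, cis to the dipole on the far carbon of the vinyl group, to the methylene end of a vinyl azomethine ylide, giving an N-methyl-1-aminodiene.

B: What stands on the atoms that exchange the hydrogen?

A: C4 is a methyl carbon on C1, and C1 also bears another methyl group and a double bond to C7. C3 is the methylene end, drawn with a double bond to N8, which carries the formal plus charge. N8 also bears the isobutyl group and C6, and C6 carries the formal minus charge and is joined to C7. So C3, N8, C6, C7, C1 and C4 form one chain, with H4 on C4.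

B: Does only the hydrogen change its place, or does the chain change as well?

A: The chain changes too. C4-C1 rises to a double bond and C7-C6 rises to a double bond, while C1-C7 drops to a single bond and N8-C3 drops to a single bond. Both formal charges are gone in the product, a neutral diene running from C6 to C4, with N8 on C6.

B: Then the questions are open. Where does H4 stand at the saddle point? Which of H4-C3 and H4-C4 has come further? What happens in the chain meanwhile?

A: Take the hydrogen. The two ends of the path carry H4-C4 measuring 1.12 Å at the reactant end of the path and H4-C3 measuring 1.11 Å at the product end of the path. The optimised saddle point has H4-C3 at 1.52 Å and H4-C4 at 1.28 Å at the transition state.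

B: How far has each bond come?

A: The bond orders are of Wiberg's kind, in the IAO basis and the charges are IAO charges, at B3LYP-D3(BJ)/def2-SVP. H4-C3 has covered 34% of the way to its product bond order at the transition state, and H4-C4 has covered 36% of the way to its product bond order. H4-C4 and H4-C3 are about equally far along at the transition state. The step has a synchronicity of 0.98 at the transition state.

B: Where on the path does that leave the saddle point?

A: On average the two forming and breaking bonds stand at 35% of their change in bond order at the transition state, and the saddle point is early. The path runs in one stage.

B: And the four bonds of the chain?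

A: For the pair drawn double in the product, the saddle point has C4-C1 with a bond order of 1.27 at the transition state and C7-C6 with a bond order of 1.40. For the pair drawn single there, it has C1-C7 with a bond order of 1.45 and N8-C3 with a bond order of 1.21.

B: What charge do H4 and the receiving carbon carry on the way?

A: The calculation places 0.13 e on H4 at the reactant end of the path, then 0.14 e on H4 at the transition state. The receiving carbon has -0.37 e on C3 at the reactant end of the path, then -0.32 e on C3 at the transition state.

B: How high is the barrier?

A: Unless something else is named, an energy here is a free energy (harmonic, 1 atm) at B3LYP-D3(BJ)/def2-TZVP on geometries from B3LYP-D3(BJ)/def2-SVP in the gas phase and a barrier is counted from the minimum at the reactant end of the path. The calculation gives a barrier that comes to 4.3 kcal/mol in free energy (harmonic, 1 atm) above the minimum at the reactant end of the path at B3LYP-D3(BJ)/def2-TZVP//B3LYP-D3(BJ)/def2-SVP in the gas phase.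

B: And where does the step end?

A: In the calculation the step closes with a reaction energy that comes to -22.1 kcal/mol in free energy (harmonic, 1 atm) between the minima at the two ends of the path at B3LYP-D3(BJ)/def2-TZVP//B3LYP-D3(BJ)/def2-SVP in the gas phase.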